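`N#C[C:1]#[N+:3][O-:9].CS[CH:4]=[CH2:5]`

How far along its path does the saddle point of this step lie, and where does that place it among the steps of its class?

The ring of five atoms in which the bonds change at the saddle point runs C1, N3, O9, C5, C4 and back to C1, with the labels of the reaction `N#C[C:1]#[N+:3][O-:9].CS[CH:4]=[CH2:5]>>CS[C@@H:4]1[C:1](C#N)=[N:3][O:9][CH2:5]1`. Three of these atoms, C1, N3 and O9, come from the nitrile oxide `N#CC#[N+][O-]`, and two, C4 and C5, come from the alkene `C=CSC`, methyl vinyl sulfide. The product is `CS[C@H]1CON=C1C#N`. As drawn, from left to right, this step is a 1,3-dipolar cycloaddition of a nitrile oxide to an alkene.

Take the nitrile oxide's atoms in turn. C1 carries the cyano group and is joined to N3 by a triple bond as drawn. N3 has a formal positive charge and bears nothing beyond C1 and O9. O9 has a formal negative charge and is bonded to N3 alone. Now the alkene. C4 carries one hydrogen and a methylthio group, which is attached through its sulfur atom. C5 is a methylene end with two hydrogens and bears no other group. C4-C5 is the double bond of this molecule.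

Two bonds form between the two molecules. C1-C4 forms at one end of the ring, joining the cyano-bearing carbon to the sulfur-bearing carbon. O9-C5 is the new bond at the other end, joining the oxygen to the methylene carbon. C1-N3 drops to a double bond, and C4-C5 drops to a single bond. N3-O9 is drawn as a single bond on both sides of the arrow. No bond breaks as drawn, and the formal charges on N3 and O9 are gone in the product.

In the product as drawn, C1 keeps the cyano group and stands in a double bond to N3. The methylthio group sits on C4, the ring atom next to C1. C4 is now a stereocentre, bonded to hydrogen, sulfur, C1 and C5. C5 is a methylene group between C4 and O9.

Energies are electronic, at B3LYP-D3(BJ)/def2-SVP in the gas phase, counted from the complex of the two partners; how far a bond has come means the share made of its change in Wiberg bond order between the path's two ends. The step has a barrier of 17.9 kcal/mol and a reaction energy of -34.0 kcal/mol. At the saddle point C1-C4 measures 2.23 Å (bond order 0.29) and O9-C5 measures 2.28 Å (bond order 0.24). There the two forming bonds have come 28% of their way on the mean; in its class, 1,461 steps computed alike, the median is 26% and eight of ten lie between 21% and 31%: this step lies inside that span. Halved at the median of their reaction energies, -34.6 kcal/mol, these steps show a median of 24% at the saddle points of the more downhill half and of 29% in the other half: in this class the bonds have come less far at the saddle points of the more downhill steps; this step is of the less downhill half. Beside two other classes computed alike, from the most downhill on, each with its median reaction energy and the median of how far the bonds have come at its saddle points: this step's class, 1,461 steps: -34.6 kcal/mol, 26%; a Claisen-type [3,3]-sigmatropic rearrangement of an allyl vinyl or allyl aryl ether, sulfide or amine, 2,117 steps: -16.3 kcal/mol, 44%; a [2+2] cycloreversion of a cyclobutanone to a ketene and an alkene, 32 steps: +22.7 kcal/mol, 52%. A next step of this step's class has 5 points to allow for around the class's median: eight of ten or more of its steps keep within that; less far the more downhill that next step is. On the same geometries the more reliable ωB97M-V/def2-TZVP gives this step a reaction energy of -45.4 kcal/mol. At ωB97M-V/def2-TZVP the median reaction energy for this step's class would be about -45 kcal/mol in place of -34.6 kcal/mol.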